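Let us take stock of what the forecaster could see, and what not. It saw the two drawn structures, the list of bonds that change, and the question; it saw no number of any calculation. You are in the same position for a moment, so look at `C=[CH:9][N:1](C)[C:7](N)=[CH2:2]>>C=[CH:9][CH2:2]/[C:7](N)=[N:1]/C`. In the reactant `C=[CH:9][N:1](C)[C:7](=[CH2:2])N` the vinyl carbon C9 is bonded to N1, which also bears a methyl group and is bonded to C7. C7 bears an amino group and a double bond to the methylene carbon C2. In the product `C=[CH:9][CH2:2]/[C:7](N)=[N:1]/C` C9 is bonded to C2. Which bonds change, then? C9-N1 breaks and C2-C9 forms. C2-C7 drops to a single bond, and C7-N1 rises to a double bond. The reacting atoms C9, N1, C7 and C2 make a ring of four atoms at the transition state.

How would you reason from here without a computer? The forecaster reasoned that a shift through a ring of four atoms has no easy orbital arrangement, so it expected a high barrier. It thought that the amino group on C7 could spread some positive charge over both nitrogens, and that this should take something off the cost. The forecaster judged the product to be the more stable side, and it reasoned that this should pull the transition state away from the product geometry. Against that, it argued that the difficulty of a four-centre shift would keep both the old and the new bond stretched. The forecaster concluded that the transition state should be central. It expected C2-C9 to be the longer of the two distances.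

Now to the saddle point itself. What are the two distances? The calculation gives 1.57 Å for C9-N1 and 1.83 Å for C2-C9 at the transition state. To ask how far each bond has changed you need a convention: by bond order is meant the Wiberg bond order in the IAO basis, by charge the IAO charge, at B3LYP-D3(BJ)/def2-SVP on the data set's geometries. The calculation gives a C9-N1 bond order of 0.77 at the transition state and a C2-C9 bond order of 0.66. On how far each has come: C9-N1 has made 33% of its change in bond order, and C2-C9 has made 64% of its change in bond order. On the two side by side: at the transition state, C9-N1 is less advanced than C2-C9. And the mean? On average the two forming and breaking bonds stand at 49% of their change in bond order at the transition state. The other two bonds of the ring come out with a C2-C7 bond order of 1.08 and a C7-N1 bond order of 1.48. You may also ask where the charge sits: the calculation finds 0.02 e on C9, -0.41 e on C2 and -0.13 e on N1.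

How high is the saddle point? A word on convention comes before any energy: unless something else is named, an energy here is an electronic energy at B3LYP-D3/TZVP in the gas phase, and a barrier is counted from the reactant as the data set optimised it on its own. The energies are the RGD1 data set's own, at B3LYP-D3/TZVP; the set assigned the saddle point to this reaction with a trained classifier and reports no path followed from it at a DFT level; bond orders and charges are ours, at B3LYP-D3(BJ)/def2-SVP on the data set's geometries. The data set lists this step in the opposite direction: the side told here as the reactant is the one that it lists as the product, and the barrier told here is counted from the data set's own energies of the saddle point and of that side. With that said, the calculation gives a barrier of 57.9 kcal/mol in electronic energy at B3LYP-D3/TZVP in the gas phase (above the reactant as the data set optimised it on its own). For the two sides of the step it gives a -9.2 kcal/mol reaction energy in electronic energy at B3LYP-D3/TZVP in the gas phase (between the molecules of the two sides, each as the data set optimised it on its own). For the way back it gives a reverse barrier in electronic energy at B3LYP-D3/TZVP in the gas phase (above the product as the data set optimised it on its own) that comes to 67.1 kcal/mol.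

That leaves the verdicts, item by item. On the breaking bond: the blind forecast of 1.95 Å for C9-N1 at the transition state is 0.38 Å longer than the calculated value. On the forming bond: the forecast of 2.05 Å for C2-C9 is 0.22 Å longer than the calculated value. On the look of the transition state: the blind forecast that the transition state would be central holds: this is a central transition state. On the barrier: the blind forecast of 42.0 kcal/mol for the barrier in electronic energy at B3LYP-D3/TZVP in the gas phase (above the reactant as the data set optimised it on its own) lies 15.9 kcal/mol under the calculated value.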